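At the reactant end of the path, no bond has started to change. The step as drawn is `C[SiH2:2][CH2:3]/[CH:8]=[CH:4]/Cc1ccccc1>>C[SiH2:2][C@@H:4](Cc1ccccc1)[CH:8]=[CH2:3]`. The left side is the open chain `C[SiH2]C/C=C/Cc1ccccc1`, and the right side is the open chain `C=C[C@H](Cc1ccccc1)[SiH2]C`, which has the same atoms in a new arrangement.

The step drawn here, read from left to right, is a 1,3-silyl shift of an allylsilane.

What surrounds silicon at this end? Si2 carries a methyl group and two hydrogens, and its fourth bond goes to the methylene carbon C3. Besides Si2 and its two hydrogens, C3 has one further neighbour, C8.

What does the rest of the chain bear? C8 has one hydrogen and is double-bonded to C4. C4 has one hydrogen and a benzyl group, whose methylene carbon links C4 to an unsubstituted phenyl ring. The double bond is drawn trans, with C3 on one side and the benzyl methylene carbon on the other. The three reacting carbons therefore run C3, C8, C4, with silicon on one end and the benzyl group on the other.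

Which bonds have to change between the two drawings? Si2-C4 forms. Si2-C3 breaks. C3-C8 rises to a double bond. C8-C4 drops to a single bond. One bond to silicon is made and one is lost, in the same step. The methyl group and the two hydrogens on Si2 stay in place on both sides of the arrow.

What do the reacting atoms bear at the product end? C4 now holds four different neighbours: one hydrogen, the benzyl group, Si2 and C8. It is a stereocentre, and the product is drawn with one configuration at it. C8 keeps its one hydrogen. C3 keeps its two hydrogens and has become the bare methylene end of a vinyl group, which sits on C4 next to the silicon and the benzyl group.

How far a bond has come means the share that it has made of its change in Wiberg bond order between the path's two ends; energies are electronic, at B3LYP-D3(BJ)/def2-SVP, in the gas phase, counted from the minimum at the reactant end of the path. This step's barrier is 52.3 kcal/mol and its reaction energy +3.0 kcal/mol. At the saddle point Si2-C4 measures 2.34 Å (bond order 0.26) and Si2-C3 measures 2.33 Å (bond order 0.25).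

There the two forming and breaking bonds have come 51% of their way on the mean; in its class, 181 steps computed alike, the median is 51% and eight of ten lie between 49% and 53%: this step lies inside that span. Halved at the median of their reaction energies, +4.2 kcal/mol, these steps show a median of 51% at the saddle points of the less uphill half and of 53% in the other half: in this class the bonds have come less far at the saddle points of the less uphill steps; this step is of the less uphill half. Three classes computed alike, in the order of their median reaction energies, each with that median and with the median of how far the bonds have come at its saddle points: a ring closure of an N-imidoyl nitrile imine to a 4H-1,2,4-triazole, 39 steps: -50.8 kcal/mol, 11%; a 1,3-dipolar cycloaddition of a nitrile oxide to an imine, 49 steps: -33.2 kcal/mol, 24%; this step's class, 181 steps: +4.2 kcal/mol, 51%.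

Over the steps of this step's class the bond in Si2-C4's place is the further along at the saddle point in 0 of every 100, the one in Si2-C3's place in 98; in 2 the two are level or no call can be made; in this step Si2-C3 is the further along. A next step of this step's class has 2 points to allow for around the class's median: eight of ten or more of its steps keep within that; less far the less uphill that next step is.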